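Bonds to make and break in `C[Se@:8](=[O:7])[CH2:6][CH2:2]C(=O)C(F)(F)F>>C[Se:8][OH:7].O=C(C(F)(F)F)[CH:2]=[CH2:6]`: H2-O7 forms, H2-C2 and C6-Se8 break. As drawn, from left to right, this step is a selenoxide syn elimination. The reactant is one molecule, with a selenium atom, Se8, carrying a methyl group, the oxygen O7 on a double bond, and the methylene carbon C6. C6 is joined to C2, a methylene carbon too. C2 carries H2 and the carbonyl carbon of a ketone whose other side is a trifluoromethyl group. Selenium is drawn as a stereocentre. H2 passes from C2 to O7. C2-C6 rises to a double bond, and Se8-O7 drops to a single bond. Two molecules come out: a small selenium compound, with the methyl group on Se8 and a hydroxyl group made of O7 and the former H2, and a ketone in which C6 is a methylene end. At the saddle point the reacting atoms form a ring of five atoms, and the shape there is s-trans: the non-reacting carbonyl group on C2 has its oxygen on the side of its bond to C2 away from the forming double bond C2-C6. No structure was relaxed in a solvent model: each such model acts on the gas-phase geometries as they are; barriers are heights above the reactant at its lowest located minimum; one level serves throughout, B3LYP-D3(BJ)/def2-SVP, and the energies are electronic. From the gas phase to a conductor-like polarizable continuum model of acetonitrile this step's barrier goes from 14.5 kcal/mol to 14.4 kcal/mol; that makes a shift of -0.1 kcal/mol. Looking at all 134 counted steps of this class, this change of medium moves the barrier by +2.1 kcal/mol in the median; +0.8 kcal/mol to +3.0 kcal/mol covers eight of ten steps; this step, itself counted, lies below that span. If a further step of this class is in question, the estimate of the barrier in the conductor-like model of acetonitrile is the value in the gas phase plus 2.1 kcal/mol, the margin being 1.3 kcal/mol (so far does the span reach from its median); the margin takes up the spread of the shift: how near a continuum model comes to a real solvent is another matter; with 1.3 kcal/mol of margin on 2.1 kcal/mol, eight cases of ten share the sign of the shift, while its size runs from +0.8 kcal/mol to +3.0 kcal/mol. This step's barrier by the rule is 14.5 kcal/mol plus 2.1 kcal/mol, which is 16.6 kcal/mol; the calculation in the conductor-like model of acetonitrile gives 14.4 kcal/mol, and that leaves 2.2 kcal/mol, outside the margin; with nothing added the gap would be 0.1 kcal/mol: on this step the rule does worse than leaving the barrier as it is.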